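We stand at the reactant end of the path, with every bond as drawn, and we put the whole step on the board: `C[C:6]#[N+:5][CH-:1][C:2](CC#N)=[C:7](C)[CH3:3]>>C/[CH:6]=[N:5]/[CH:1]=[C:2](/CC#N)[C:7](C)=[CH2:3]`. As drawn, from left to right, this step is a [1,6] shift of hydrogen from a methyl group, cis to the dipole on the far carbon of the vinyl group, to the nitrile carbon of a C-vinyl nitrile ylide, giving a 2-azatriene.

Let us walk along the reactant from left to right. C6 is the nitrile carbon and carries a methyl group. It is joined to N5, which bears the formal positive charge. N5 is joined to C1, a carbon with one hydrogen and the formal negative charge. C1 is joined to C2, which carries a cyanomethyl group and is double-bonded to C7. C7 holds two methyl groups, and one of these has the carbon C3, with H3 among its three hydrogens.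

Now we read the right-hand side in the same way. The former H3 stands on C6, so H3-C6 forms and H3-C3 breaks. In the same drawing, C3-C7 rises to a double bond, C7-C2 drops to a single bond, C2-C1 rises to a double bond, and N5-C6 drops from a triple to a double bond. Both formal charges are gone, and N5 is a neutral nitrogen between two carbons. Counting along the chain from C3 through C7, C2, C1 and N5 to C6, we pass six atoms, and H3 travels between the two ends of that chain. The cyanomethyl group on C2, the remaining methyl group on C7 and the methyl group on C6 carry no drawn change.

Some bookkeeping for what goes on the board next: unless something else is named, barriers are counted from the minimum at the reactant end of the path and given in electronic energy, in the gas phase, at B3LYP-D3(BJ)/def2-SVP. For the bonds, by bond order is meant the Wiberg bond order in the IAO basis. For the path as a whole, the path runs in one stage.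

Let us watch H3 between C3 and C6. The point at 26% of the stretch of the path in which the bonds change has an electronic energy at B3LYP-D3(BJ)/def2-SVP in the gas phase of 6.2 kcal/mol above the minimum at the reactant end of the path, with 1.86 Å for H3-C6 (bond order 0.10), 1.13 Å for H3-C3 (0.84).

We stay with H3, C3 and C6 and move on along the path. The point at 56% of that stretch has an energy of 9.7 kcal/mol, with 1.45 Å for H3-C6 (bond order 0.37), 1.29 Å for H3-C3 (0.55). The point at 56% of that stretch is not the path's end: its energy stands 29.7 kcal/mol above the minimum at the product end of the path. The step has a reaction energy of -20.0 kcal/mol at B3LYP-D3(BJ)/def2-SVP in the gas phase, in electronic energy, between the minima at the two ends of the path.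

How high is the barrier? The climb comes out as a 9.7 kcal/mol barrier at B3LYP-D3(BJ)/def2-SVP in the gas phase, in electronic energy, above the minimum at the reactant end of the path, next to a 13.1 kcal/mol barrier at ωB97M-V/def2-TZVP//B3LYP-D3(BJ)/def2-SVP in the gas phase, in electronic energy, above the minimum at the reactant end of the path.

Where does the transition state lie? Judged by how far the bond changes have come at the transition state, 41% on average (under 40% early, over 60% late), the transition state is central; the per cent of the stretch says where it lies on the way, which is another measure. On the path itself, 56% of the stretch of the path in which the bonds change lies before the transition state.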